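`C[O:9][C@@:4](C)(O)[C@H:3](C)[OH:5]`

The question is which bonds change in this step, what its barrier comes to in two kinds of calculation, and what that allows for on a next step of its class.

On C4 of `C[O:9][C@@:4](C)(O)[C@H:3](C)[OH:5]`, a four-carbon chain, sit a methoxy group through O9, a methyl group and a hydroxyl group that carries no label; on its directly bonded neighbour C3 sit a hydroxyl group through O5, a methyl group and a hydrogen; the step leads to `C[O:9][C@H:3](C)[C:4](C)(O)[OH:5]`. A class here gathers steps in which the same bonds change; in this step two carbon-oxygen bonds form and two carbon-oxygen bonds break; its fellow members are steps that start from one molecule, from two public data sets, recomputed here. The sorting looks at the changing bonds and at which of them share an atom, at nothing beyond in the molecule; the members hold up to 9 non-hydrogen atoms.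

The reactant is a hemiketal at C4, and C3 and C4 are both drawn as stereocentres. The two reacting oxygens exchange their carbons. C4-O9 breaks and C3-O9 forms, which carries the methoxy oxygen O9 from C4 to C3. C3-O5 breaks and C4-O5 forms, which carries the hydroxyl oxygen O5 from C3 to C4. The reacting atoms C3, C4, O5 and O9 make a ring of four atoms at the saddle point. The product is a geminal diol at C4: that carbon now bears O5 beside the unlabelled hydroxyl group and has no stereo mark, and C3 now bears O9 as a methoxy group.

Both barriers are electronic energies in the gas phase, counted from the minimum at the reactant end of the path, on geometries from B3LYP-D3(BJ)/def2-SVP. +3.1 kcal/mol: by so much this step's barrier moves from B3LYP-D3(BJ)/def2-SVP, 78.3 kcal/mol, to ωB97M-V/def2-TZVP, 81.4 kcal/mol. That move has a median of +3.4 kcal/mol in its class (127 steps computed alike) and runs from +0.9 kcal/mol to +5.3 kcal/mol in eight of ten: this step lies inside that span. The barrier at B3LYP-D3(BJ)/def2-SVP with the class's median added came within 2.5 kcal/mol of the barrier at ωB97M-V/def2-TZVP in eight of ten or more of these steps: allow for as much on a next step of the class. With nothing added this step's barriers at B3LYP-D3(BJ)/def2-SVP and at ωB97M-V/def2-TZVP lie 3.1 kcal/mol apart; once the median is added the distance is 0.3 kcal/mol (the sum: 81.7 kcal/mol): within the allowance. This step is one of the 127 steps counted.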